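Look at what the forecaster had in front of it: the structures, the bonds that change, the level, the medium and the question. It had no number from the calculation. You get the same view, so here is the reaction as drawn: `O=CC[N:5]1CCCC1.CC(=O)[CH2:6][Br:4]>>CC(=O)[CH2:6][N+:5]1(CC=O)CCCC1.[Br-:4]`. The step drawn here, read from left to right, is a Menshutkin reaction (an amine with an alkyl halide). Partner A is `O=CC[N:5]1CCCC1`, which bears N5, and partner B is `CC(=O)[CH2:6][Br:4]`, which bears Br4 and C6.

Read the structures as you would on the board. Partner A is built on a five-membered ring. The ring nitrogen, N5, also carries a methylene that ends in an aldehyde group. In partner B, C6 stands between the ketone carbon and Br4. Which bonds must change? N5-C6 forms and C6-Br4 breaks. The product carries a positive charge on N5, and Br4 departs as bromide.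

What should the barrier be? The forecaster reasoned that N5 would attack C6 from the back and push bromide out. It thought the aldehyde group should reduce the availability of the nitrogen lone pair somewhat. The forecaster judged that the ring nitrogen should still be a reasonable nucleophile. The ketone next to C6 was expected to make that carbon more electrophilic. Bromide was expected to be a good leaving group. The forecaster argued that a polar medium should stabilise the charge-separated transition state, and it concluded that this should ease the barrier above the complex.

And the shape of the transition state? The forecaster reasoned that charge separation would have to develop before the medium could stabilise it. It pictured C6-Br4 as clearly stretched at that point. It expected N5-C6 to be clearly bonding there. From those bond lengths and that charge development, the forecaster concluded that the transition state should be central.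

Now to the calculation. The path runs in one stage. How do the reacting atoms line up? The optimised geometry has an angle N5-C6-Br4 of 174° at the transition state.

Take the new bond. The optimised structures have N5-C6 measuring 1.50 Å at the product end of the path and N5-C6 measuring 2.23 Å at the transition state. The forecast of 2.15 Å for N5-C6 was 0.08 Å too short, which counts as a hit.

What about the bond to bromine? The path starts with C6-Br4 measuring 2.00 Å at the reactant end of the path and then comes to C6-Br4 measuring 2.39 Å at the transition state. The forecast of 2.45 Å for C6-Br4 was 0.06 Å too long, which counts as a hit.

Next you want the cost. What follows is electronic energy at B3LYP-D3(BJ)/ma-def2-SVP (with p functions on hydrogen) in a conductor-like polarizable continuum model of acetonitrile wherever nothing else is named, with each barrier counted from the complex of the two partners; the geometries were optimised in that medium too. The climb comes out as a 7.2 kcal/mol barrier in electronic energy above the complex of the two partners at B3LYP-D3(BJ)/ma-def2-SVP (with p functions on hydrogen) in a conductor-like polarizable continuum model of acetonitrile. The blind forecast of 12.0 kcal/mol for the barrier in electronic energy above the complex of the two partners at B3LYP-D3(BJ)/ma-def2-SVP (with p functions on hydrogen) in a conductor-like polarizable continuum model of acetonitrile was 4.8 kcal/mol too high.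

Where does that cost sit? The electronic distortion energy of partner A at B3LYP-D3(BJ)/ma-def2-SVP (with p functions on hydrogen) in a conductor-like polarizable continuum model of acetonitrile, 2.9 kcal/mol, is smaller than that of partner B, 17.4 kcal/mol. Against this stands an electronic interaction energy of -17.4 kcal/mol between the two distorted partners at the transition state at B3LYP-D3(BJ)/ma-def2-SVP (with p functions on hydrogen) in a conductor-like polarizable continuum model of acetonitrile. Over the whole path, the calculation has a -23.3 kcal/mol reaction energy in electronic energy between the minima at the two ends of the path at B3LYP-D3(BJ)/ma-def2-SVP (with p functions on hydrogen) in a conductor-like polarizable continuum model of acetonitrile.

Now turn to the frontier orbitals of the two partners. The gap from the HOMO of partner B to the LUMO of partner A, 6.4 eV, is larger than the gap from the HOMO of partner A to the LUMO of partner B, 4.5 eV. Which way has charge moved by the top of the climb? By bond order is meant the Wiberg bond order in the IAO basis, by charge the IAO charge. Partner A has given up 0.32 e of charge at the transition state, and partner B has taken up 0.32 e of charge at the transition state. On the bromine, you can follow it atom by atom: the computed values are a charge of -0.12 e on Br4 at the reactant end of the path and a charge of -0.49 e on Br4 at the transition state.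

That leaves one question: how far has each bond come? The computed structure has an N5-C6 bond order of 0.30 and a C6-Br4 bond order of 0.51. N5-C6 has made 30% of its change in bond order, and C6-Br4 has made 45% of its change in bond order. On average the two forming and breaking bonds stand at 38% of their change in bond order. The two bonds show a synchronicity of 0.80 at the transition state. The blind forecast that the transition state would be central does not hold: the transition state is early.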